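Study notes, one ring closure: `C[C:2](=[CH2:9])[CH-:8][N+:3](c1c(F)c(F)c(F)c(F)c1F)=[CH2:6]>>C[C:2]1=[CH:8][N:3](c2c(F)c(F)c(F)c(F)c2F)[CH2:6][CH2:9]1`. N3 carries a pentafluorophenyl ring and has two carbon neighbours in the chain. C6 is a methylene end, joined to N3 by a double bond. C8 bears one hydrogen and is joined to N3 by a single bond. The formal positive charge stands on N3 and the formal negative charge on C8, on neighbouring atoms, and the reactant is neutral overall. Going on from C8, the chain reaches C2, which carries a methyl group. C2 is joined by a carbon-carbon double bond to C9, a second methylene end. The reactant is an open chain running C6, N3, C8, C2, C9, with a methylene group at each end. In the reaction these two ends are joined: C6-C9 forms. N3-C6 drops to a single bond. C2-C9 drops to a single bond. C8-C2 rises to a double bond. The product is a neutral molecule with a new five-membered ring. In it, C6 and C9 are ring methylene groups bonded to each other, N3 has lost its formal charge and bears three single bonds, and C8, now uncharged, is the alkene carbon bonded to N3.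

49 reactions that we have computed ourselves make up a card (the numbers of one class's reactions, counted together) of this reaction's class: each is, as drawn, a 1,5-electrocyclisation of a C-vinyl azomethine ylide; these reactions all start from an N-methyl azomethine ylide with a CH2 end and a 1-substituted vinyl group on its other carbon, or an azomethine ylide with a CH2 end and a prop-1-en-2-yl group on its other carbon and a carbon group on nitrogen. At ωB97M-V/def2-TZVP//B3LYP-D3(BJ)/def2-SVP in the gas phase, all energies are electronic; a barrier counts from the minimum at the reactant end of the path. Half of the card's barriers lie under 8.8 kcal/mol, half over it; the middle eight tenths reach from 7.5 kcal/mol to 10.5 kcal/mol. As an estimate for a member left out, the median of the others has a mean absolute error of 1.0 kcal/mol; for 88% of the members it lies within two kcal/mol. Left out in its turn, this reaction is given 8.8 kcal/mol. For this reaction the calculation gives a barrier of 8.2 kcal/mol. That lies inside the span of the card's middle eight tenths. The estimate came out 0.6 kcal/mol too high, a miss smaller than the card's mean error of 1.0 kcal/mol. At the saddle point, C6-C9 spans 2.43 Å to 2.54 Å over the card's middle eight tenths, is estimated at 2.50 Å and calculated at 2.55 Å.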